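Look at the ring of atoms in which the bonds change, and read it from the reaction as drawn: `F[C:2]([CH:5]=[CH2:1])=[CH2:6].Fc1c(F)c(F)c(C[CH:4]=[O:9])c(F)c1F>>Fc1c(F)c(F)c(C[C@H:4]2[CH2:1][CH:5]=[C:2](F)[CH2:6][O:9]2)c(F)c1F`. Walk round it with me: C1, C5, C2, C6, O9, C4, and back to C1. At the saddle point these reacting atoms form a ring of six atoms, and the transition state is endo.

What does each partner bring? The diene `[CH2:1]=[CH:5][C:2](=[CH2:6])F` has two methylene ends, C1 on C5 and C6 on C2, and C2 carries the fluorine. The partner `[O:9]=[CH:4]Cc1c(F)c(F)c(F)c(F)c1F` brings the carbon-oxygen double bond C4-O9, and C4 is joined through a methylene group to the pentafluorophenyl ring.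

Which bonds must change? C1-C4 forms, and C6-O9 closes the ring. C4-O9 drops to a single bond. C1-C5 drops to a single bond, and so does C2-C6. C5-C2 rises to a double bond. You end up with `FC1=CC[C@H](Cc2c(F)c(F)c(F)c(F)c2F)OC1`, a six-membered ring that holds one oxygen. As drawn, from left to right, this step is a hetero-Diels-Alder reaction of a diene with a heterodienophile.

Now for the energy of all this. The saddle point and the minima on both sides were optimised at B3LYP-D3(BJ)/def2-SVP, and each of the other levels is a single point on those structures. For our counting, unless something else is named, barriers are counted from the separated molecules and given in electronic energy, in the gas phase, at B3LYP-D3(BJ)/def2-SVP.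

So you have two open questions. What does PBE0-D3(BJ)/def2-TZVP do to the barrier, and what does ωB97M-V/def2-TZVP do to it? Take them in that order. In electronic energy in the gas phase, the change from B3LYP-D3(BJ)/def2-SVP to PBE0-D3(BJ)/def2-TZVP//B3LYP-D3(BJ)/def2-SVP raises the barrier, counted from the separated molecules, by 3.1 kcal/mol. And the second of the two? In electronic energy in the gas phase, the change from B3LYP-D3(BJ)/def2-SVP to ωB97M-V/def2-TZVP//B3LYP-D3(BJ)/def2-SVP raises the barrier, counted from the separated molecules, by 7.5 kcal/mol.

Those are the shifts. How high is the barrier itself at each level? Keeping the structures of the saddle point and of the minima on both sides as B3LYP-D3(BJ)/def2-SVP gave them, the barrier in electronic energy above the separated molecules in the gas phase is 19.5 kcal/mol at B3LYP-D3(BJ)/def2-SVP, 22.6 kcal/mol at PBE0-D3(BJ)/def2-TZVP and 27.0 kcal/mol at ωB97M-V/def2-TZVP.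

Now look at the far end of the path, where the two starting molecules have become the ring product. What energy separates the two sides? The geometry's own level gives a reaction energy of -26.8 kcal/mol between the separate, relaxed molecules of the two sides, in electronic energy at B3LYP-D3(BJ)/def2-SVP in the gas phase. Next comes a reaction energy of -29.9 kcal/mol between the separate, relaxed molecules of the two sides, in electronic energy at PBE0-D3(BJ)/def2-TZVP//B3LYP-D3(BJ)/def2-SVP in the gas phase. The third entry is a reaction energy of -27.0 kcal/mol between the separate, relaxed molecules of the two sides, in electronic energy at ωB97M-V/def2-TZVP//B3LYP-D3(BJ)/def2-SVP in the gas phase.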